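In `C=[C:2]([O:5][C:4](C)=O)[C:8](N)=O>>C[C:4](=O)[C:8](N)=O.C=[C:2]=[O:5]`, one bond has to be made, C4-C8, and two have to be broken, C8-C2 and C4-O5. A carbon-carbon bond forms, a carbon-carbon bond breaks, a carbon-oxygen bond breaks and a carbon-oxygen single bond becomes a double bond: this step and the other members of its class, steps that start from one molecule, taken from two public data sets and computed anew, share this pattern of bonds. For the class it counts which bonds change and which of them share an atom, nothing else in the molecule; no member has more than 10 non-hydrogen atoms. The reactant `C=[C:2]([O:5][C:4](C)=O)[C:8](N)=O` is an enol ester. Its substituted alkene carbon C2 carries a terminal methylene group through a double bond, and it is also bonded to the ester oxygen O5 and the amide carbonyl carbon C8. O5 links C2 to the acetyl carbon C4, which bears a methyl group and a carbonyl oxygen. C8 bears a carbonyl oxygen and an amino group. The molecule has no ring and no formal charge. At the saddle point the reacting atoms C2, O5, C4 and C8 form a ring of four atoms. The step yields two molecules. The new C4-C8 bond gives `C[C:4](=O)[C:8](N)=O`, a keto amide in which C4 and C8 are adjacent carbonyl carbons. C2-O5 rises to a double bond, and C2, double-bonded to O5 and to the methylene carbon, is the middle carbon of the ketene `C=C=O`. Counted from the minimum at the reactant end of the path: electronic energies, gas phase, geometries from B3LYP-D3(BJ)/def2-SVP throughout. This step's barrier reads 85.0 kcal/mol at B3LYP/def2-SVP and 83.0 kcal/mol at B3LYP-D3(BJ)/def2-SVP, a move by -2.0 kcal/mol. That move has a median of -1.2 kcal/mol in its class (107 steps computed alike) and runs from -2.2 kcal/mol to -0.3 kcal/mol in eight of ten: this step lies inside that span. What to allow for on a next step of this class computed alike: 1.0 kcal/mol around the barrier at B3LYP/def2-SVP with the class's median added, as in eight of ten or more of these steps. With nothing added this step's barriers at B3LYP/def2-SVP and at B3LYP-D3(BJ)/def2-SVP lie 2.0 kcal/mol apart; once the median is added the distance is 0.8 kcal/mol (the sum: 83.8 kcal/mol): within the allowance. This step is itself among the 107 steps counted.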